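`Br[C:2]#[N+:6][O-:1].CC(=O)/[CH:3]=[CH:5]/Cl`

Two bonds have to be made here, C2-C5 and O1-C3, and none has to be broken outright. The partners are `Br[C:2]#[N+:6][O-:1]`, a linear three-atom unit with bromine on C2 and a formal negative charge on O1, and `CC(=O)/[CH:3]=[CH:5]/Cl`, an alkene that carries an acetyl group on C3 and chlorine on C5. The product is `CC(=O)[C@H:3]1[O:1][N:6]=[C:2](Br)[C@@H:5]1Cl`. In it, C2 is joined to the chlorine-bearing carbon and O1 to the carbon next to the ketone, so a five-membered ring with one oxygen and one nitrogen has closed.

The drawn structures show what else has to give. C2-N6 drops to a double bond from the triple bond of the starting material. C5-C3 drops to a single bond. The bromine, the chlorine and the acetyl group all stay where they are. At the transition state the reacting atoms form a ring of five, and the carbonyl of the acetyl group lies s-cis to the reacting C5-C3 double bond.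

For somebody who wants to make this ring, three things are open. How high is the climb? Where on the path does its top lie? And how do the two new bonds stand at different places along the way?

Two conventions are needed for what comes next: the bond orders are of Wiberg's kind, in the IAO basis, and unless something else is named, an energy here is an electronic energy at B3LYP-D3(BJ)/def2-SVP in the gas phase, and a barrier is counted from the complex of the two partners.

Start near the reactant end and look at the two gaps that have to close, carbon to carbon and oxygen to carbon. In the calculation, 4% into the stretch of the path in which the bonds change, the electronic energy at B3LYP-D3(BJ)/def2-SVP in the gas phase stands at 6.6 kcal/mol above the complex of the two partners; C2-C5 is 2.51 Å long (bond order 0.07), O1-C3 is 2.59 Å long (0.05).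

Next comes the top of the climb. According to the computed path, the transition state lies at 29% of the stretch of the path in which the bonds change, and judged by how far the bond changes have come, the transition state is early. The calculation finds a barrier of 11.4 kcal/mol in electronic energy above the complex of the two partners at B3LYP-D3(BJ)/def2-SVP in the gas phase. A second energy on the same geometry yields a barrier of 14.8 kcal/mol in electronic energy above the complex of the two partners at ωB97M-V/def2-TZVP//B3LYP-D3(BJ)/def2-SVP in the gas phase.

Is there any stop on the way, an intermediate with one bond made and the other still open? On this point the path has a single stage.

Now the two new bonds, each taken by itself. For the carbon-carbon contact, C2-C5 is half changed at 41% of the stretch of the path in which the bonds change. For the oxygen-carbon contact, O1-C3 is half changed at 56% of that stretch.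

That leaves the region beyond the top, between those two marks. The things to look at there are again the two distances, the two bond orders, and the energy against the complex. At that place, 52% into the stretch of the path in which the bonds change, the electronic energy at B3LYP-D3(BJ)/def2-SVP in the gas phase stands at 3.3 kcal/mol above the complex of the two partners; C2-C5 is 1.86 Å long (bond order 0.67), O1-C3 is 2.19 Å long (0.42).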